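Trust nothing that the drawing does not show. The step as drawn is `CC(=O)OC[C:1](=[CH2:2])[CH2:6][O:3][C:8]#[N:4]>>CC(=O)OC[C:1]([CH2:2][N:4]=[C:8]=[O:3])=[CH2:6]`. C6 is a methylene carbon bearing O3, and O3 bears the cyano carbon C8, which is triply bonded to N4. Next door, C1 carries a double bond to the methylene end C2 and also a methylene arm with the ester group on it. On the right of the arrow N4 sits on C2, C8 joins N4 and O3 by double bonds, and the double bond stands between C1 and C6. So N4-C2 forms, O3-C6 breaks, C1-C2 drops to a single bond and C6-C1 rises to a double bond.

As drawn, from left to right, this step is a [3,3]-sigmatropic rearrangement of an allylic cyanate or thiocyanate to an isocyanate or isothiocyanate.

The drawing ends there, and what comes next is only expectation. The forecaster reasoned that the weak allylic carbon-oxygen bond and the lone pair on N4 would make the step easy. The forecaster expected one stage, with a single cyclic transition state and no intermediate. The forecaster expected O3-C6 to break ahead of the formation of N4-C2 because it judged that carbon-oxygen bond weak and prone to heterolysis. The forecaster reasoned that the large gain in forming the isocyanate should keep the transition state from being late. The forecaster judged that it should be central, midway between the two ends.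

Now for the test, with the conventions first: here the level is B3LYP-D3(BJ)/def2-SVP in the gas phase, energies are told in electronic energy and a barrier is measured from the minimum at the reactant end of the path, save where something else is named. The charges are IAO charges and the bond orders are of Wiberg's kind, in the IAO basis.

Where does the transition state lie? The transition state lies at 32% of the stretch of the path in which the bonds change. What do N4-C2 and O3-C6 look like at that spot? The point at 32% of the stretch of the path in which the bonds change has an electronic energy at B3LYP-D3(BJ)/def2-SVP in the gas phase of 15.9 kcal/mol above the minimum at the reactant end of the path, with 2.42 Å for N4-C2 (bond order 0.19), 1.99 Å for O3-C6 (0.37).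

How far along is that structure, judged by its bonds? The blind forecast that the transition state would be central does not hold: judged by how far the bond changes have come at the transition state, 38% on average (under 40% early, over 60% late), the transition state is early; the per cent of the stretch says where it lies on the way, which is another measure.

How high is the climb to it? One answer is a barrier of 19.9 kcal/mol above the minimum at the reactant end of the path, in electronic energy at ωB97M-V/def2-TZVP//B3LYP-D3(BJ)/def2-SVP in the gas phase. The path's own figure is a barrier of 15.9 kcal/mol above the minimum at the reactant end of the path, in electronic energy at B3LYP-D3(BJ)/def2-SVP in the gas phase. The blind forecast of 22.0 kcal/mol for the barrier in electronic energy above the minimum at the reactant end of the path at B3LYP-D3(BJ)/def2-SVP in the gas phase turned out 6.1 kcal/mol too high.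

Which bond moves first, O3-C6 or N4-C2? The blind forecast that O3-C6 would change before N4-C2 along the path holds: along the path N4-C2 lags behind O3-C6. Where does each bond reach the midpoint of its change? O3-C6 has made half of its change by 28% of the stretch of the path in which the bonds change, and N4-C2 has made half of its change by 61% of that stretch.

Does the path pause anywhere on the way? The blind forecast that the path would run in one stage holds: along the path the bonds change in one stage.

What is left of O3-C6 at the far edge of the stretch, and how does N4-C2 stand there? The point at 99% of the stretch of the path in which the bonds change has an electronic energy at B3LYP-D3(BJ)/def2-SVP in the gas phase of 15.9 kcal/mol below the minimum at the reactant end of the path, with 1.52 Å for N4-C2 (bond order 0.89), 2.70 Å for O3-C6 (0.01). From the point at 99% of that stretch the energy has 13.3 kcal/mol yet to fall to the minimum at the product end of the path. The calculation gives a reaction energy that comes to -29.2 kcal/mol between the minima at the two ends of the path, in electronic energy at B3LYP-D3(BJ)/def2-SVP in the gas phase.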